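A student asks: in `C1CC[C@@H](NC(=O)c2nc3c(C)cc(cc3[nH]2)C)[C@@H](C)[CH2:6]1.c1cccc2c1C(=O)[N:1](C2=O)[O:7]>>c1c(C)cc(c2c1[nH]c(n2)C(N[C@@H]1CCC[CH:6][C@@H]1C)=O)C.[N:1]1([OH:7])C(=O)c2ccccc2C1=O`, how high does the barrier lie, and how long are the two bonds to H6 at the top?

The forecaster pictured the oxygen radical of the phthalimide oxyl pulling a hydrogen off C6. It judged C6 to be an unactivated secondary methylene of the cyclohexane ring. The forecaster reasoned that the step should be uphill because the new oxygen-hydrogen bond would be weaker than a secondary alkane carbon-hydrogen bond. The forecaster expected the electrophilic oxyl to draw charge from the alkyl hydrogen donor, and it thought this would help somewhat. For an uphill transfer it expected a late transition state with the hydrogen fairly central. It pictured C6-H6 as stretched and H6-O7 as short.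

The forecaster reasoned that the lost stretching zero-point energy should lower the electronic barrier, and it thought the tighter geometry would cost a little free energy. It also expected the partners to begin with contacts between the amide or benzimidazole hydrogens and the imide carbonyls or oxyl oxygen. The oxyl would have to give up part of those contacts to reach C6, and that should push the barrier upward. The forecaster concluded on one free energy barrier by balancing these effects.

Now to the calculation.

As drawn, the step is a hydrogen atom transfer to the phthalimide N-oxyl radical.

Barriers are counted from the two partners' complex, as gas-phase free energy (low modes treated after Grimme, 298 K, 1 atm).

The neural network potential OrbMol v2 produced both energies and geometries. The potential was built to copy ωB97M-V with def2-TZVPD. A small network taught on like steps at the potential's target DFT level adjusted the electronic energies and left the geometries unchanged.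

Read from the drawing, the C6-H6 bond breaks and the H6-O7 bond forms, and O7 stays bonded to N1. Take the breaking bond, where the calculation shows C6-H6 of length 1.09 Å at the path's reactant end and a C6-H6 distance of 1.30 Å at the saddle. The guess of 1.31 Å for C6-H6 was 0.01 Å too long.

On the forming side, the optimised structures have H6-O7 measuring 0.98 Å at the product end of the path and an H6-O7 distance of 1.23 Å in the transition structure. The guess of 1.19 Å for H6-O7 came out 0.04 Å too short.

The oxyl's own N1-O7 bond comes in as well, with an N1-O7 distance of 1.25 Å at the path's reactant end, an N1-O7 distance of 1.33 Å in the transition structure and an N1-O7 distance of 1.36 Å at the end of the path.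

Now the energies. The step carries a reaction energy of 16.9 kcal/mol from start to end of the path, where the products lie together as one complex. The climb to the transition state comes out as a 24.4 kcal/mol barrier: the blind forecast of 16.0 kcal/mol for the barrier turned out 8.4 kcal/mol too low. The barrier counts from a single conformer and arrangement of the partners, and a lower one is not ruled out. The correction enters the electronic energy only, and the thermal terms are the potential's own.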